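What happens when ethene and formaldehyde react to give propanal, and how high is the barrier for that step?

Start with what the drawing puts at the reacting atoms: `[CH2:5]=[CH2:3].O=[CH2:8]>>O=[CH:8][CH2:3][CH3:5]`. On the left stands ethene, `[CH2:5]=[CH2:3]`, whose carbons C3 and C5 are two methylene ends bearing hydrogens alone, joined by a double bond. Beside it stands formaldehyde, `O=[CH2:8]`, the aldehyde of a single carbon: C8 bears a doubly bonded oxygen, the named hydrogen H8 and one further hydrogen. Both molecules are drawn neutral. A carbon-carbon bond forms, a carbon-hydrogen bond forms, a carbon-hydrogen bond breaks and a carbon-carbon double bond becomes a single bond: this step and the other members of its class, steps that start from two molecules, taken from a public data set and computed anew, share this pattern of bonds. The class takes in which changing bonds share an atom and leaves out all else in a structure; in size the members go up to 10 non-hydrogen atoms.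

The reacting atoms are two bonded pairs: C3 with C5 in ethene, C8 with H8 in formaldehyde. The C8-H8 bond breaks and the C5-H8 bond forms in the same step, the C3-C8 bond forms, and C3-C5 drops to a single bond. At the saddle point these reacting atoms form a ring of four atoms. The product, `O=[CH:8][CH2:3][CH3:5]`, is propanal: C8 is now an aldehyde carbon bearing C3, the oxygen and one hydrogen, C3 is a methylene group between C8 and C5, and C5 is a methyl group with the former H8 as its third hydrogen.

The two barriers told here count from the separated molecules; in this class two molecules meet at the saddle point; all at B3LYP-D3(BJ)/def2-SVP, geometries and harmonic frequencies too, as ideal gases at 298.15 K and 1 atm each. The Gibbs free energy of activation is the electronic barrier plus the changes in zero-point energy and thermal enthalpy, plus the entropy term, which is minus the temperature times the change in entropy. This step's barrier: 44.7 kcal/mol in electronic energy, 55.3 kcal/mol in free energy; the correction is +10.6 kcal/mol. Two molecules become one unit at the saddle point, so free motion turns into vibration: the entropy term alone comes to +11.1 kcal/mol. Over 72 counted steps of the class: a median correction of +12.5 kcal/mol, +10.0 kcal/mol to +14.5 kcal/mol for four in five; this step's correction lies inside that range. Adding 12.5 kcal/mol to the electronic barrier of each of these steps gave the one in free energy to within 2.5 kcal/mol in at least four cases in five: the margin to keep. 44.7 kcal/mol plus 12.5 kcal/mol makes 57.2 kcal/mol; computed: 55.3 kcal/mol; the gap, 1.9 kcal/mol, lies inside the margin.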